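Notes on one step, for later. Reactant end of the path, every bond as drawn: `C[N+:3](C)([CH2:1][CH:8]=[CH2:2])[CH-:6][c:7]1c(F)c(F)c(F)c(F)c1F>>C[N:3](C)[C@@H:6]([CH2:2][CH:8]=[CH2:1])[c:7]1c(F)c(F)c(F)c(F)c1F`. On the left, N3 carries four carbon substituents: two methyl groups, the allyl chain through C1, and C6. N3 bears the formal positive charge and C6 the formal negative charge, so the two charges sit on neighbouring atoms. C6 holds one hydrogen and the pentafluorophenyl ring, joined through C7. In the allyl chain, C1 is the methylene on nitrogen, C8 is the middle carbon, and C2 is the terminal methylene, with a double bond between C2 and C8. On the right, N3 is a neutral tertiary amine nitrogen with three carbon substituents, the two methyl groups and C6. C6 now holds N3, C7, C2 and one hydrogen, so it is a stereocentre. C1 is now the terminal methylene. The five fluorines and the two methyl groups stand on the same atoms on both sides.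

As drawn, from left to right, this step is a [2,3]-sigmatropic rearrangement of an allylic sulfonium or ammonium ylide.

Reading the two sides against each other, C2-C6 forms and C1-N3 breaks. Also as drawn, C2-C8 drops to a single bond and C8-C1 rises to a double bond. The right side carries no formal charges. The two bonds to follow along the path are C1-N3 and C2-C6.

Conventions for everything below: the setting, unless another is named: electronic energy, B3LYP-D3(BJ)/def2-SVP, the gas phase; a barrier is measured from the minimum at the reactant end of the path. And bond orders are Wiberg bond orders in the IAO basis and charges are IAO charges.

Take C1-N3 and C2-C6 in the calculation: once 1% of the stretch of the path in which the bonds change lies behind, the electronic energy at B3LYP-D3(BJ)/def2-SVP in the gas phase has come to 1.0 kcal/mol above the minimum at the reactant end of the path; C2-C6 measures 3.04 Å (bond order 0.05), C1-N3 measures 1.64 Å (0.78).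

Where does the transition state lie? The transition state is reached at 12% of the stretch of the path in which the bonds change. How high is it? The climb comes out as a 1.9 kcal/mol barrier at B3LYP-D3(BJ)/def2-SVP in the gas phase, in electronic energy, above the minimum at the reactant end of the path. Beside it stands a 7.1 kcal/mol barrier at ωB97M-V/def2-TZVP//B3LYP-D3(BJ)/def2-SVP in the gas phase, in electronic energy, above the minimum at the reactant end of the path.

How far have the bond changes come there? Judged by how far the bond changes have come at the transition state, 20% on average (under 40% early, over 60% late), the transition state is early; the per cent of the stretch says where it lies on the way, which is another measure.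

Do C1-N3 and C2-C6 change together or one after the other? Along the path C1-N3 changes before C2-C6. And which of the two is further along at the transition state? At the transition state, C1-N3 is further along than C2-C6. Where on the stretch does each bond reach the middle of its change? C1-N3 reaches half of its change at 20% of the stretch of the path in which the bonds change, and C2-C6 reaches half of its change at 65% of that stretch. In the calculation, the path runs in one stage.

Next stop for C2-C6 and C1-N3: once 74% of the stretch of the path in which the bonds change lies behind, the electronic energy at B3LYP-D3(BJ)/def2-SVP in the gas phase has come to 15.8 kcal/mol below the minimum at the reactant end of the path; C2-C6 measures 2.10 Å (bond order 0.63), C1-N3 measures 2.62 Å (0.08).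

From the point at 74% of that stretch the energy has 35.0 kcal/mol yet to fall to the minimum at the product end of the path. For the whole step, the calculation finds a -50.8 kcal/mol reaction energy at B3LYP-D3(BJ)/def2-SVP in the gas phase, in electronic energy, between the minima at the two ends of the path.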